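`N#C[C-:6]([N+:8](C1CC1)=[CH2:7])[C:1](C#N)=[O:4]`

You have two reactions here, and one thing differs between them: the group on C1 is a cyano group in one member and a cyclobutyl group in the other. Here is the cyano member, drawn with labels on its reacting atoms: `N#C[C-:6]([N+:8](C1CC1)=[CH2:7])[C:1](C#N)=[O:4]>>N#C[C:6]1=[C:1](C#N)[O:4][CH2:7][N:8]1C1CC1`. And here is the reactant of the cyclobutyl member, with the same labels: `N#C[C-:6]([N+:8](C1CC1)=[CH2:7])[C:1](C1CCC1)=[O:4]`.

Read the drawing before anything else. What do you see in the reactant? C6 carries a formal negative charge and N8 a formal positive one, and N8 is double-bonded to the methylene end C7. C1 holds the carbonyl oxygen O4. What must happen? C7-O4 forms, and that new bond closes a ring through C6, C1, O4, C7 and N8. Around that ring the drawing shifts too: C1-O4 drops to a single bond, N8-C7 drops to a single bond, and C6-C1 rises to a double bond. Both formal charges are gone in the product.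

Where does the varied group sit, then? On C1, an atom that gains no bond partner and loses none. It stands right next to O4, the atom that takes on the new bond. That leaves you two open questions. What does the exchange of groups do to the barrier? And what does it do at the transition state?

For the energies from here on, unless something else is named, barriers are counted from the reactant at its lowest located minimum and given in electronic energy, in the gas phase, at ωB97M-V/def2-TZVP//B3LYP-D3(BJ)/def2-SVP. In the calculation, from the cyclobutyl member to the cyano member the barrier in electronic energy above the reactant at its lowest located minimum at ωB97M-V/def2-TZVP//B3LYP-D3(BJ)/def2-SVP in the gas phase goes up by 1.2 kcal/mol, from 8.2 kcal/mol to 9.4 kcal/mol. A second pair of barriers belongs here: the barrier in electronic energy above the reactant at its lowest located minimum at B3LYP-D3(BJ)/def2-SVP in the gas phase for the cyclobutyl member, 10.1 kcal/mol, and that for the cyano member, 11.1 kcal/mol, are about the same.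

Now go to the two transition states. One word on terms: bond orders are Wiberg bond orders in the IAO basis, at B3LYP-D3(BJ)/def2-SVP. How far along the path does each one stand? The transition state is early in both members.

The varied group stands next to O4. The bond to ask about is C7-O4, the one that forms. How long is it in each optimised structure? C7-O4 at the transition state of the cyclobutyl member, 2.09 Å, is longer than that bond at the transition state of the cyano member, 2.00 Å.

Next, where does each step end? The calculation has it that the reaction energy in electronic energy between the reactant and the product, each at its lowest located minimum at ωB97M-V/def2-TZVP//B3LYP-D3(BJ)/def2-SVP in the gas phase for the cyclobutyl member, -12.1 kcal/mol, is lower than that for the cyano member, -8.9 kcal/mol.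

Does the C7-O4 distance at the transition state go along with the barrier in this pair?

In this pair the lower barrier in electronic energy above the reactant at its lowest located minimum at ωB97M-V/def2-TZVP//B3LYP-D3(BJ)/def2-SVP in the gas phase goes with the longer C7-O4 distance at the transition state.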